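`CCO[C:9]1=[CH:4][CH:6]=[CH:5][C@@H:2]1[Si:3](C)(C)C`

The reactant is a ring of five carbons with one saturated ring carbon, C2, which carries a hydrogen and, through Si3, the trimethylsilyl group. One ring neighbour of C2 is C9, which bears the ethoxy group; the other is C5, a ring carbon that carries a hydrogen. The reaction as drawn is `CCO[C:9]1=[CH:4][CH:6]=[CH:5][C@@H:2]1[Si:3](C)(C)C>>CCO[C:9]1=[CH:2][C@@H:5]([Si:3](C)(C)C)[CH:6]=[CH:4]1`. The step drawn here, read from left to right, is a [1,5]-sigmatropic shift of a silyl group around a cyclopentadiene ring.

Reading the two sides, Si3-C2 breaks and the new bond Si3-C5 forms. C2-C9 rises to a double bond, and C6-C4 rises to a double bond. C5-C6 drops to a single bond, and C4-C9 drops to a single bond. The ethoxy group stays on C9 throughout.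

The forecaster pictured silicon bridging C2 and C5 at the saddle point. The forecaster reasoned that silicon is large and polarizable and forms long weak bonds to carbon. It reasoned that silicon should accept extra coordination in that bridge. The ethoxy group should enrich the ring in electrons and should steady a partially cationic silicon. That effect was thought to lower the barrier a little against the parent ring. For the two ends the forecaster assumed identical bond counts. The forecaster reasoned that the oxygen of the reactant should conjugate linearly through the diene from its terminus. For the product the forecaster pictured the ethoxy group at an internal position with cross-conjugation. Linear conjugation was thought to be slightly better, so the product should lie above the reactant.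

Energies are given in electronic energy at ωB97M-V/def2-TZVP//B3LYP-D3(BJ)/def2-SVP in the gas phase, unless something else is named, and a barrier is counted from the reactant at its lowest located minimum. How high is the saddle point? The calculation finds an 18.2 kcal/mol barrier in electronic energy above the reactant at its lowest located minimum at ωB97M-V/def2-TZVP//B3LYP-D3(BJ)/def2-SVP in the gas phase. The blind forecast of 13.5 kcal/mol for the barrier in electronic energy above the reactant at its lowest located minimum at ωB97M-V/def2-TZVP//B3LYP-D3(BJ)/def2-SVP in the gas phase was 4.7 kcal/mol too low.

The same saddle point carries other numbers in other kinds of energy. With zero-point energy included, the figure is an 18.0 kcal/mol barrier in electronic energy with zero-point energy above the reactant at its lowest located minimum at ωB97M-V/def2-TZVP//B3LYP-D3(BJ)/def2-SVP in the gas phase. The enthalpy scale shows a 17.4 kcal/mol barrier in enthalpy above the reactant at its lowest located minimum at ωB97M-V/def2-TZVP//B3LYP-D3(BJ)/def2-SVP in the gas phase.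

The free energy of activation is the difference in Gibbs free energy between the saddle point and the reactant, the quantity that enters a rate constant. Its harmonic value is an 18.8 kcal/mol barrier in free energy (harmonic, 1 atm) above the reactant at its lowest located minimum at ωB97M-V/def2-TZVP//B3LYP-D3(BJ)/def2-SVP in the gas phase. Treating the low modes after Grimme gives an 18.8 kcal/mol barrier in free energy (low modes after Grimme, 1 atm) above the reactant at its lowest located minimum at ωB97M-V/def2-TZVP//B3LYP-D3(BJ)/def2-SVP in the gas phase. The other standard state, in the harmonic treatment, gives an 18.8 kcal/mol barrier in free energy (harmonic, 1 M) above the reactant at its lowest located minimum at ωB97M-V/def2-TZVP//B3LYP-D3(BJ)/def2-SVP in the gas phase. With the low modes after Grimme, that standard state gives an 18.8 kcal/mol barrier in free energy (low modes after Grimme, 1 M) above the reactant at its lowest located minimum at ωB97M-V/def2-TZVP//B3LYP-D3(BJ)/def2-SVP in the gas phase.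

The step leads to a reaction energy in electronic energy between the minima at the two ends of the path at ωB97M-V/def2-TZVP//B3LYP-D3(BJ)/def2-SVP in the gas phase that comes to 2.9 kcal/mol. The calculation adds a reaction energy in electronic energy between the minima at the two ends of the path at B3LYP-D3(BJ)/def2-SVP in the gas phase that comes to 3.5 kcal/mol. The two sides yield a reaction energy in electronic energy between the separate, relaxed molecules of the two sides at ωB97M-V/def2-TZVP//B3LYP-D3(BJ)/def2-SVP in the gas phase that comes to 0.7 kcal/mol. The blind forecast of 1.0 kcal/mol for the reaction energy in electronic energy between the separate, relaxed molecules of the two sides at ωB97M-V/def2-TZVP//B3LYP-D3(BJ)/def2-SVP in the gas phase was 0.3 kcal/mol too high, which counts as a hit.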